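`CC/[CH:1]=[N+:8](/C)[O-:7].CO[C:4](C)=[CH2:3]`

Five atoms make up the ring in which the bonds change: C1, N8, O7, C3 and C4. The step as drawn is `CC/[CH:1]=[N+:8](/C)[O-:7].CO[C:4](C)=[CH2:3]>>CC[C@@H:1]1[N:8](C)[O:7][CH2:3][C@@:4]1(C)OC`. Two molecules stand on the left. One has C1 carrying an ethyl group and a hydrogen, double-bonded to N8; N8 carries a methyl group and a formal positive charge, and O7 on it carries a formal negative charge. The other has C4 carrying a methyl group and a methoxy group, double-bonded to the methylene end C3. Reading across to the right, two bonds form, C1-C4 and O7-C3. C1-N8 drops to a single bond, and C4-C3 drops to a single bond. The product is a ring of five atoms with no formal charges. The step drawn here, read from left to right, is a 1,3-dipolar cycloaddition of a nitrone to an alkene. The transition state is exo, with the methyl group on the alkene as the reference group.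

How high is the climb to that saddle point? And what does the height mean: which kind of energy is it, and from which starting point is it counted? One saddle point can carry several numbers, each of them correct.

Energies are given in electronic energy at ωB97M-V/def2-TZVP//B3LYP-D3(BJ)/def2-SVP in the gas phase and a barrier is counted from the separated molecules, unless something else is named. On that basis the step has a barrier of 24.8 kcal/mol above the separated molecules, in electronic energy at ωB97M-V/def2-TZVP//B3LYP-D3(BJ)/def2-SVP in the gas phase. The next stop brings a barrier of 25.7 kcal/mol above the separated molecules, in electronic energy with zero-point energy at ωB97M-V/def2-TZVP//B3LYP-D3(BJ)/def2-SVP in the gas phase. Then comes a barrier of 25.1 kcal/mol above the separated molecules, in enthalpy at ωB97M-V/def2-TZVP//B3LYP-D3(BJ)/def2-SVP in the gas phase. The stop after that is a barrier of 38.8 kcal/mol above the separated molecules, in free energy (harmonic, 1 atm) at ωB97M-V/def2-TZVP//B3LYP-D3(BJ)/def2-SVP in the gas phase. In the treatment after Grimme, each vibration's entropy lies between that of a harmonic oscillator and that of a free rotor, the softer the vibration the closer to the rotor, while zero-point energy and enthalpy stay harmonic. Handled that way, the step has a barrier of 39.3 kcal/mol above the separated molecules, in free energy (low modes after Grimme, 1 atm) at ωB97M-V/def2-TZVP//B3LYP-D3(BJ)/def2-SVP in the gas phase.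

The standard state is the last thing to change. The harmonic treatment then gives a barrier of 36.9 kcal/mol above the separated molecules, in free energy (harmonic, 1 M) at ωB97M-V/def2-TZVP//B3LYP-D3(BJ)/def2-SVP in the gas phase. The treatment after Grimme gives a barrier of 37.4 kcal/mol above the separated molecules, in free energy (low modes after Grimme, 1 M) at ωB97M-V/def2-TZVP//B3LYP-D3(BJ)/def2-SVP in the gas phase.

All of these numbers start from the separated molecules. The count can also begin elsewhere. From that second zero the step has a barrier of 24.7 kcal/mol above the complex of the two partners, in electronic energy at ωB97M-V/def2-TZVP//B3LYP-D3(BJ)/def2-SVP in the gas phase. The same zero also gives a barrier of 29.1 kcal/mol above the complex of the two partners, in free energy (harmonic, 1 M) at ωB97M-V/def2-TZVP//B3LYP-D3(BJ)/def2-SVP in the gas phase. How far apart do the two zeros lie? Counted from the complex of the two partners the barrier in electronic energy at B3LYP-D3(BJ)/def2-SVP in the gas phase is 2.0 kcal/mol higher than counted from the separated molecules. Keep basis-set superposition in mind: with a double-zeta basis, partners that sit close use each other's basis functions, so the complex and the saddle point both come out a few kcal/mol too low relative to the separated molecules.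

Where does the step lead? The ring closure comes with a reaction energy that comes to -23.1 kcal/mol between the minima at the two ends of the path, in electronic energy at ωB97M-V/def2-TZVP//B3LYP-D3(BJ)/def2-SVP in the gas phase. The same two minima also have a reaction energy that comes to -17.4 kcal/mol between the minima at the two ends of the path, in electronic energy at B3LYP-D3(BJ)/def2-SVP in the gas phase.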